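The question: how high is the barrier on each of the two paths by which the nitrile ylide `[CH2-][N+]#Cc1ccccc1` and the alkyne `C#Cc1ccncc1` can close a ring, and can the calculation separate them?

In `c1ccc([C:8]#[N+:2][CH2-:7])cc1` a phenyl ring sits on C8, N2 stands next to C8, and C7 on the other side of N2 is a bare methylene end. In `c1cc([C:6]#[CH:4])ccn1` a pyridyl ring sits on C6, and C4 at the other end of the triple bond holds only a hydrogen. C8 and C6 are thus the substituted carbons, C7 and C4 the unsubstituted ones. Each end of the ylide must bond to one end of the triple bond, and this can happen in two orientations.

On the substituted carbon at unsubstituted carbon path, C8-C4 forms and C7-C6 forms, in `c1ccc([C:8]#[N+:2][CH2-:7])cc1.c1cc([C:6]#[CH:4])ccn1>>c1ccc([C:8]2=[N:2][CH2:7][C:6](c3ccncc3)=[CH:4]2)cc1`. Its product `[CH:4]1=[C:6](c2ccncc2)[CH2:7][N:2]=[C:8]1c1ccccc1` has the pyridyl-bearing C6 bonded to the methylene carbon C7. On the substituted carbon at substituted carbon path, C8-C6 forms and C7-C4 forms, in `c1ccc([C:8]#[N+:2][CH2-:7])cc1.c1cc([C:6]#[CH:4])ccn1>>c1ccc([C:8]2=[N:2][CH2:7][CH:4]=[C:6]2c2ccncc2)cc1`. Its product `[CH:4]1=[C:6](c2ccncc2)[C:8](c2ccccc2)=[N:2][CH2:7]1` has the phenyl-bearing C8 and the pyridyl-bearing C6 bonded to each other. Both products hold a five-membered ring with one nitrogen atom.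

From the structures the forecaster reasoned, probably mistakenly, that the methylene end C7 would be the nucleophilic terminus of the ylide, a role that in such nitrile ylides usually falls to the nitrile carbon, here C8. It reasoned that the pyridyl ring would make C4 the electrophilic position of the alkyne and that C6 would take up any developing charge. The forecaster expected that the pairing of C7 with C4 would give the substituted carbon at substituted carbon path the lower barrier.

The level is ωB97M-V/def2-TZVP//B3LYP-D3(BJ)/def2-SVP in the gas phase and the energies are given in electronic energy, unless something else is named; a barrier is counted from the separated molecules. As to the two barriers, the blind forecast that the substituted carbon at substituted carbon path would have the lower barrier does not hold: the barrier in electronic energy above the separated molecules at ωB97M-V/def2-TZVP//B3LYP-D3(BJ)/def2-SVP in the gas phase on the substituted carbon at unsubstituted carbon path, 6.4 kcal/mol, and that on the substituted carbon at substituted carbon path, 6.4 kcal/mol, are about the same.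

The two saddle points come next. Charges are IAO charges and bond orders are Wiberg bond orders in the IAO basis, at B3LYP-D3(BJ)/def2-SVP. For the bonds C8-C4 and C7-C6, on average the two forming bonds stand at 17% of their change in bond order at the transition state of the substituted carbon at unsubstituted carbon path. The same saddle point has a synchronicity of 0.75 at the transition state of the substituted carbon at unsubstituted carbon path. For the bonds C8-C6 and C7-C4, on average the two forming bonds stand at 17% of their change in bond order at the transition state of the substituted carbon at substituted carbon path. That saddle point has a synchronicity of 0.65 at the transition state of the substituted carbon at substituted carbon path. Placed on the reaction coordinate, the transition state is early in both paths. Set beside each other, the mean share of their change in bond order that the two forming bonds have made at the transition state of the substituted carbon at unsubstituted carbon path, 17%, and that at the transition state of the substituted carbon at substituted carbon path, 17%, are about the same.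

Now the verdict on the two barriers. The barrier in electronic energy above the separated molecules at ωB97M-V/def2-TZVP//B3LYP-D3(BJ)/def2-SVP in the gas phase of the substituted carbon at substituted carbon path and that of the substituted carbon at unsubstituted carbon path lie 0.0 kcal/mol apart, which counts as about the same. The substituted carbon at unsubstituted carbon path and the substituted carbon at substituted carbon path lie too close to name a winner.

What, then, differs between the two saddle points? The balance between the two forming bonds is one place to look: the synchronicity at the transition state of the substituted carbon at unsubstituted carbon path, 0.75, is larger than that at the transition state of the substituted carbon at substituted carbon path, 0.65. The ylide carbons are another. At the phenyl-bearing end, the charge on C8 at the transition state of the substituted carbon at unsubstituted carbon path, 0.05 e, is more negative than that at the transition state of the substituted carbon at substituted carbon path, 0.11 e. At the methylene end, the charge on C7 at the transition state of the substituted carbon at substituted carbon path, -0.27 e, is more negative than that at the transition state of the substituted carbon at unsubstituted carbon path, -0.23 e.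

The two products differ as well, and the reaction energy in electronic energy between the separate, relaxed molecules of the two sides at ωB97M-V/def2-TZVP//B3LYP-D3(BJ)/def2-SVP in the gas phase on the substituted carbon at unsubstituted carbon path, -97.4 kcal/mol, is lower than that on the substituted carbon at substituted carbon path, -95.8 kcal/mol. The same two paths have a second pair of barriers, and the barrier in electronic energy above the separated molecules at B3LYP-D3(BJ)/def2-SVP in the gas phase on the substituted carbon at unsubstituted carbon path, 2.4 kcal/mol, and that on the substituted carbon at substituted carbon path, 1.5 kcal/mol, are about the same.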